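`C[S@:4]([CH2:8][C:5](c1ccc(Cl)cc1)=[CH2:3])=[O:1]>>C[S:4][O:1][CH2:3][C:5](c1ccc(Cl)cc1)=[CH2:8]`

`C[S@:4]([CH2:8][C:5](C=O)=[CH2:3])=[O:1]>>C[S:4][O:1][CH2:3][C:5](C=O)=[CH2:8]`

The two reactions shown share their class: either one, taken from left to right as drawn, is a [2,3]-sigmatropic rearrangement of an allylic sulfoxide or selenoxide (the Mislow-Evans type).

The single change between the two structures is the group on C5: a 4-chlorophenyl group in the 4-chlorophenyl member, a formyl group in the formyl member. On the left-hand side of each reaction stands an allylic sulfoxide: S4 carries a methyl group, the oxygen O1 and the methylene carbon C8; C8 is bonded to C5; and C5 is joined by a double bond to the terminal methylene carbon C3. On the right-hand side stands an allylic sulfenate ester, in which the methyl-bearing sulfur S4 is bonded to O1, O1 to C3, and C3 to C5, with C8 now the terminal methylene carbon. In both members, C3-O1 is a new bond of the right-hand side, and C8-S4 is lost. C5-C8 rises to a double bond, while C3-C5 and S4-O1 each drop to a single bond. On both sides the changed group sits on C5, an atom whose own bonds change, and C5 is the neighbour of both C3 and C8.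

Lower means further towards the negative; at 1.0 kcal/mol or less apart, two reaction energies are too close to call; right-hand side less left-hand side, taken between the reactant and the product, each at its lowest located minimum: that is either member's reaction energy; the structures of reactants and products were optimised once, at B3LYP-D3(BJ)/def2-SVP, and both levels use them; the four reaction energies are electronic energies, computed for the gas phase.

At M06-2X/def2-TZVP, -1.8 kcal/mol is computed as the reaction energy of the 4-chlorophenyl member, 1.6 kcal/mol as that of the formyl member: the 4-chlorophenyl member is lower in reaction energy by 3.4 kcal/mol.

For the reaction energy at ωB97M-V/def2-TZVP the calculation returns 0.4 kcal/mol for the 4-chlorophenyl member and 3.5 kcal/mol for the formyl member: a difference of 3.1 kcal/mol, and the 4-chlorophenyl member lies lower.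

The difference, the formyl member's reaction energy less the 4-chlorophenyl member's, is itself a reaction energy: that of a formal exchange, the formyl member's reaction run forwards and the 4-chlorophenyl member's run backwards.

The step from M06-2X/def2-TZVP to ωB97M-V/def2-TZVP changes the reaction energy of the 4-chlorophenyl member by +2.2 kcal/mol and that of the formyl member by +1.9 kcal/mol: the difference goes from +3.4 kcal/mol to +3.1 kcal/mol, a change of 0.3 kcal/mol.

From 130 reactions of this class 155 pairs were formed and counted: a reaction energy shifts by 1.7 kcal/mol in the median, a difference by 0.3 kcal/mol (sizes only); eight in ten differences change by 0.5 kcal/mol at most; a lower member is named at M06-2X/def2-TZVP in 96 pairs; at ωB97M-V/def2-TZVP that member stays lower in 83, gives way in none, and the call is too close in 13; this pair was itself counted for the class.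

Looking ahead to the next pair of this class, take the difference as it stands at M06-2X/def2-TZVP and use that value at ωB97M-V/def2-TZVP: eight pairs out of ten stay within 0.5 kcal/mol; the ranking is kept in 83 of 96 ranked pairs; a difference changes by 0.3 kcal/mol in the median, a reaction energy on its own shifts by 1.7 kcal/mol: at least twice as much; agreement between the two settings is counted; the accuracy of either level is a separate matter.

In this pair the difference changes by 0.3 kcal/mol, within the rule's 0.5 kcal/mol; and the 4-chlorophenyl member keeps the lower reaction energy from M06-2X/def2-TZVP to ωB97M-V/def2-TZVP.

How often such an estimate holds was counted on some computed cases of the class; for further cases it may hold less often.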